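The forecaster in this case could see the drawn structures and the list of bonds that change; it could see no energy, no length and no charge from the calculation. Partner A is `[N:2]#[C:1]N`, which bears C1 and N2, and partner B is `[H]/N=[CH:6]\[N:3]=C`, which bears N3 and C6. In partner A a triple bond joins C1 to N2, and C1 also carries an amino group. In partner B a single bond joins N3 to C6; N3 is doubly bonded to a methylene end, and C6 is doubly bonded to an imine nitrogen. Reading the product against these drawings, C1-N3 forms, N2-C6 forms and C6-N3 breaks, while the link between C1 and N2 goes from the triple bond drawn in partner A to the double bond drawn in the product. The fragment around C6 moves from N3 to N2, and N3 ends up on C1. The reacting atoms C1, N2, C6 and N3 form a ring of four atoms at the transition state.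

From these drawings the forecaster reasoned that the lone pair on N3 should attack the nitrile carbon C1. It reasoned that N2 would then turn nucleophile toward C6 as the triple bond relaxed, and that C6-N3 would be cut in the same event. The forecaster argued that lone pairs in the four-membered ring should bring the barrier below that of a plain four-centred exchange. It argued that a strong carbon-nitrogen bond would have to be partly broken while the nitrile was only partly engaged, and that this should keep the barrier up. The forecaster concluded that these two effects would fix the height of the barrier. At the transition state the forecaster expected N2-C6 to be still long. The breaking C6-N3 bond was expected to be stretched moderately beyond a normal single bond. The forecaster expected the whole geometry to lie close to the midpoint between reactants and product.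

The height of the barrier is the first thing to test. Energies are given in electronic energy at ωB97M-V/def2-TZVP//B3LYP-D3(BJ)/def2-SVP in the gas phase, unless something else is named, and a barrier is counted from the separated molecules. The calculation arrives at a 47.8 kcal/mol barrier in electronic energy above the separated molecules at ωB97M-V/def2-TZVP//B3LYP-D3(BJ)/def2-SVP in the gas phase. The blind forecast of 36.0 kcal/mol for the barrier in electronic energy above the separated molecules at ωB97M-V/def2-TZVP//B3LYP-D3(BJ)/def2-SVP in the gas phase was 11.8 kcal/mol too low.

Next comes the forming bond between N2 and C6. The computed path has N2-C6 at 1.39 Å at the product end of the path and N2-C6 at 1.95 Å at the transition state. The forecast of 1.80 Å for N2-C6 was 0.15 Å too short, which counts as a hit. The bond between C6 and N3 is the next to examine. The optimised structures have C6-N3 at 1.42 Å at the reactant end of the path and C6-N3 at 1.63 Å at the transition state. The forecast of 1.72 Å for C6-N3 was 0.09 Å too long, which counts as a hit. The third of these bonds appears in the calculation with C1-N3 at 1.46 Å and C1-N3 at 1.41 Å at the product end of the path.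

The electronic side of the step is the next question. The frontier orbitals of interest include the HOMO of partner A at -7.5 eV at B3LYP-D3(BJ)/def2-SVP and the LUMO of partner B at -1.4 eV at B3LYP-D3(BJ)/def2-SVP. The gap from the HOMO of partner A to the LUMO of partner B at B3LYP-D3(BJ)/def2-SVP, 6.1 eV, is smaller than the gap from the HOMO of partner B to the LUMO of partner A at B3LYP-D3(BJ)/def2-SVP, 7.5 eV. The charges are IAO charges and the bond orders are of Wiberg's kind, in the IAO basis, at B3LYP-D3(BJ)/def2-SVP. Partner A has taken up 0.12 e of charge at the transition state, and partner B has given up 0.12 e of charge at the transition state. Within the ring, the path has N3 with a charge of -0.26 e at the reactant end of the path and N3 with a charge of -0.07 e at the transition state. Across from it the calculation has N2 with a charge of -0.33 e at the reactant end of the path and N2 with a charge of -0.43 e at the transition state.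

What remains is the position of the transition state along the path. Along the path the bonds change in one stage, and the calculation gives a synchronicity of 0.68 at the transition state. C1-N3 has made 87% of its change in bond order at the transition state, while N2-C6 has made 37% of its change in bond order. C6-N3 has made 35% of its change in bond order, and the three forming and breaking bonds have made 53% of their change in bond order on average. The blind forecast that the transition state would be central holds: this is a central transition state.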